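Which bonds are made and broken in `FC(F)(F)O[CH2:5][C:7]([CH:3]=[N+:1]=[N-:2])=[O:6]>>[N:2]#[N:1].FC(F)(F)O[CH2:5][CH:3]=[C:7]=[O:6]`, and what does each reacting atom bear on either side of the arrow?

The step drawn here, read from left to right, is a Wolff rearrangement.

One bond has to form and two have to break: C5-C3 forms, C5-C7 breaks and C3-N1 breaks. The reactant `[N-:2]=[N+:1]=[CH:3][C:7](=[O:6])[CH2:5]OC(F)(F)F` is an open chain. It runs from the trifluoromethoxy group through that group's oxygen to the methylene carbon C5, then to the carbonyl carbon C7, then to C3, and it ends in N1 and N2. C5 bears two hydrogens and the oxygen of the trifluoromethoxy group, and its fourth bond goes to C7. C7 stands between C5 and C3 and bears O6 as its carbonyl oxygen. C3 bears one hydrogen and is drawn with a double bond to N1. The atoms C3, N1 and N2 make up the diazo group, in which N1 carries the formal positive charge, N2 carries the formal negative charge, and N1-N2 is drawn as a double bond. C5 and C3 are both bonded to C7, so the new bond joins the two neighbours of C7. The trifluoromethoxy group stays as drawn on both sides of the arrow.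

The products are `[N:2]#[N:1]` and the ketene `[O:6]=[C:7]=[CH:3][CH2:5]OC(F)(F)F`. In the dinitrogen, N1-N2 rises to a triple bond and neither atom bears a formal charge. In the ketene, C7-C3 rises to a double bond, C3 bears C5 and its hydrogen, and C7 has two neighbours, C3 and O6. The carbon-oxygen double bond is drawn on both sides of the arrow.

B3LYP-D3(BJ)/def2-SVP for energies, geometries and harmonic frequencies alike, an ideal gas at 298.15 K and 1 atm; in this class one molecule passes through the saddle point, and barriers count from the reactant at its lowest located minimum.

Added here are the changes in zero-point energy and thermal enthalpy and the entropy term, which is minus the temperature times the change in entropy.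

The barrier goes from 49.0 kcal/mol in electronic energy to 44.2 kcal/mol in free energy: by -4.8 kcal/mol.

The entropy term alone comes to -1.8 kcal/mol: a single molecule keeps its translation and nearly all its rotation on the way to the saddle point.

104 reactions counted for the class: a median correction of -4.9 kcal/mol, four in five between -5.6 kcal/mol and -3.6 kcal/mol; here it lies inside that range.

For a further reaction of the class: its electronic barrier less 4.9 kcal/mol, margin 1.3 kcal/mol: enough in at least four of five counted reactions.

Here: 49.0 kcal/mol less 4.9 kcal/mol leaves 44.1 kcal/mol, against 44.2 kcal/mol computed: 0.1 kcal/mol apart, inside the margin. B3LYP-D3(BJ)/def2-SVP puts this step's electronic barrier too high: on the same geometries ωB97M-V/def2-TZVP gives 40.5 kcal/mol.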